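The bonds to be made and broken are read from the labelled atoms of `[N-:6]=[N+:3]=[O:7].COC(=O)C[C:8]#[C:1]C>>COC(=O)C[c:8]1[o:7][n:3][n:6][c:1]1C`. As drawn, from left to right, this step is a 1,3-dipolar cycloaddition of nitrous oxide to an alkyne. Two bonds form, O7-C8 and N6-C1, and none breaks. Nitrous oxide is a chain of three atoms: N6 at one end carries the formal negative charge, N3 in the centre carries the formal positive charge, and O7 stands at the other end, with N3 double-bonded to each neighbour. The alkyne is an internal one, its triple bond C8-C1 lying between two carbon substituents. C1 bears a methyl group; C8 bears a methylene group, and this methylene is joined to the carbonyl carbon of a methyl ester. As drawn, O7 joins the carbon with the methylene group and N6 joins the carbon with the methyl group. In the product, O7, N3, N6, C1 and C8 make up a neutral five-membered ring, in which C8-C1 is a ring bond and N3 links O7 to N6. A barrier is counted from the separated molecules; barriers are told in electronic energy, at B3LYP-D3(BJ)/def2-SVP; no structure was relaxed in a solvent model: each such model acts on the gas-phase geometries as they are. In the gas phase this step's barrier is 23.2 kcal/mol; in a conductor-like polarizable continuum model of toluene it is 24.6 kcal/mol: the change of medium shifts the barrier by +1.4 kcal/mol. Among the steps counted for the class, 99 in all, the shifts centre on a median of +1.0 kcal/mol, with eight of ten inside +0.8 kcal/mol to +1.3 kcal/mol; this step belongs to those counted and lies above that span. Where a further step of this class comes in, the class's rule gives that step's barrier in the conductor-like model of toluene as the one in the gas phase plus 1.0 kcal/mol; the margin that goes with the estimate is 0.3 kcal/mol, the span's greatest distance from the median; no error of a continuum model is in that margin, only the spread of the shift. For the step at hand, 23.2 kcal/mol plus 1.0 kcal/mol gives 24.2 kcal/mol; computed in the conductor-like model of toluene, the barrier is 24.6 kcal/mol, and that leaves 0.4 kcal/mol, outside the margin; the barrier in the gas phase, left as it is, lies 1.4 kcal/mol from the value computed in the conductor-like model of toluene.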